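Here is the drawing: `c1ccsc1-c1[nH]c2c(c1/[CH:6]=[CH:7]/C(=O)OC)cccc2.[cH:9]1[cH:1][cH:8]o[cH:4]1>>[C@H:4]12O[C@@H:8]([CH:1]=[CH:9]2)[C@@H:6](c2c3ccccc3[nH]c2-c2cccs2)[C@@H:7]1C(=O)OC`. I begin with the groups. C7 carries the ester group. C6 carries an indole ring, and that ring bears a thiophene ring beside the point of attachment. C8 and C4 are the two furan carbons bonded to oxygen. Each carries one hydrogen.

In kind, the step is a Diels-Alder reaction.

Now the bonds. C6-C8 forms. C7-C4 forms. C7-C6 turns into a single bond. C8-C1 drops to a single bond. C9-C4 drops to a single bond. C1-C9 becomes a double bond. In the product the furan oxygen bridges C8 and C4. The structures and energies come from OrbMol v2 (a neural network potential). The potential imitates ωB97M-V/def2-TZVPD. Geometries and energies both include a correction from a small network trained on like steps at the potential's target DFT level.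

Which of the two new bonds is shorter at the saddle point? I commit to the lengths. C6-C8 in the transition structure, 2.07 Å, is shorter than C7-C4, 2.14 Å. I set the product beside that picture, with C6-C8 of length 1.57 Å at the product end of the path and C7-C4 measuring 1.57 Å at the product end of the path.

Lengths done. I turn to bond orders. GFN2-xTB yielded charges and Wiberg bond orders. How far has each bond changed at the transition state? The two new bonds show a C6-C8 bond order of 0.38 at the saddle and a C7-C4 bond order of 0.34. The alkene bond of the substrate has a C7-C6 bond order of 1.39. Inside the furan ring I find a C8-C1 bond order of 1.29, a C1-C9 bond order of 1.56 and a C9-C4 bond order of 1.30.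

Next, charge. Which partner gives it? The furan has given up electron density at the transition state, and the substrate has taken up electron density at the transition state.

Now I need energies. For those, energies are gas-phase electronic energy, measured from the separate molecules.

What is the barrier? The computation gives a 21.4 kcal/mol barrier. One question remains: where does the step end? The two sides are separated by a -8.8 kcal/mol reaction energy between the separate, relaxed molecules of both sides. The barrier belongs to a single starting conformer. The carbonyl group on the alkene lies away from the diene (exo), and the other approach is not told here.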